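The reaction as drawn, `Br[C:4]([CH:6]=[CH2:9])=[CH2:3].O=C[C:5](Br)=[CH2:7]>>O=C[C@@:5]1(Br)[CH2:3][C:4](Br)=[CH:6][CH2:9][CH2:7]1`, has a bromine atom on C4 of the left-hand molecule, and a bromine atom and a formyl group on C5 of the right-hand molecule. The step drawn here, read from left to right, is a Diels-Alder reaction. The left-hand molecule, `[CH2:9]=[CH:6][C:4](=[CH2:3])Br`, is the diene: an open chain of four carbons in which the double bonds C4-C3 and C9-C6 are linked by the single bond C6-C4, with methylene ends at C3 and C9. The right-hand molecule, `[CH2:7]=[C:5](Br)C=O`, is the dienophile: an unsaturated aldehyde with the double bond C7-C5 and a methylene end at C7. The product, `O=C[C@:5]1(Br)[CH2:7][CH2:9][CH:6]=[C:4](Br)[CH2:3]1`, is a cyclohexene with a six-membered carbon ring, read in order as C5, C3, C4, C6, C9 and C7. Two bonds form, C3-C5 and C9-C7, and they join the two molecules at both ends of the diene. C4-C3 drops to a single bond, as do C9-C6 and C7-C5, while C6-C4 rises to a double bond. In the product, C5 carries four different groups, namely the bromine atom, the formyl group, C3 and C7, and it is drawn with one configuration. The two levels differ in how the energy is computed, not in the structures: the geometries are those of B3LYP-D3(BJ)/def2-SVP; reaction energies are differences between the separate, relaxed molecules of the two sides; the energies are electronic, in the gas phase. This step's reaction energy reads -41.0 kcal/mol at B3LYP/def2-SVP and -49.8 kcal/mol at B3LYP-D3(BJ)/def2-SVP: a shift of -8.8 kcal/mol. For this class (4,069 counted steps), the median shift is -9.3 kcal/mol and eight of ten fall between -11.3 kcal/mol and -7.7 kcal/mol; this step is among those counted and lies inside that span. For a further step in this class, the estimate of the reaction energy at B3LYP-D3(BJ)/def2-SVP is the value at B3LYP/def2-SVP less 9.3 kcal/mol, usually to within 2.0 kcal/mol (how far that span reaches from its median); such a margin covers the move from one level to the other and says nothing of the error left at the second. For this step the rule yields -41.0 kcal/mol less 9.3 kcal/mol, that is -50.3 kcal/mol; the value computed at B3LYP-D3(BJ)/def2-SVP is -49.8 kcal/mol; the two values lie 0.5 kcal/mol apart, inside the margin.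

How often such an estimate holds was counted on some computed cases of the class; for further cases it may hold less often.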